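The forecaster had the drawing, the list of bonds that change, the level and the medium to work from. It could see no energy, no length and no bond order from the calculation. That is roughly where a synthetic chemist stands when handed a new ring and asked what it will do.

The step as drawn is `N#Cc1cc[c:3](-[c:4]2[n:7][o:1][c:5](=O)[o:2]2)cc1>>N#Cc1cc[c:3]([N:7]=[C:4]=[O:2])cc1.O=[C:5]=[O:1]`.

The step drawn here, read from left to right, is a loss of carbon dioxide from a dioxazolone to an isocyanate (the Lossen type).

Start with what the drawing gives. The reactant carries a five-membered ring made of two carbons, one nitrogen and two oxygens. Walking round it, C4 is joined to N7, N7 to O1, O1 to C5, and C5 to O2, which closes back on C4. C5 also carries a carbonyl oxygen. C4 holds the benzene ring through C3, and a cyano group stands para to C3 on that ring. On the right of the arrow, C3 is bonded to N7, N7 to C4 and C4 to O2, which makes the isocyanate. O1 and C5 leave with the carbonyl oxygen as carbon dioxide. Read off the drawing, C3-N7 is the new bond, while C3-C4, N7-O1 and C5-O2 break.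

The forecaster reasoned that the weak N7-O1 bond would lengthen and that nitrogen would grow short of electrons. It reasoned that the aryl ring would then slide from C4 toward N7. It also expected C5 to let go of O2 in the same movement. The forecaster thought the cyano group should make this migration somewhat harder than it would be for plain phenyl. It argued that the large driving force from losing carbon dioxide and forming the isocyanate would still keep the barrier in check. At the transition state N7-O1 should be stretched but still unbroken. The forecaster pictured C3-N7 as still long there, with the aryl carbon bridging C4 and N7. The forecaster concluded that the transition state would be central, with so many bonds reorganising at once.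

Now the energies. Barriers are counted from the reactant at its lowest located minimum; unless something else is named they are given in electronic energy, in the gas phase, at ωB97M-V/def2-TZVP//B3LYP-D3(BJ)/def2-SVP. For the whole change from the ring to the two molecules, the calculation has a reaction energy of -39.8 kcal/mol in electronic energy between the separate, relaxed molecules of the two sides at ωB97M-V/def2-TZVP//B3LYP-D3(BJ)/def2-SVP in the gas phase. The next thing a chemist reaches for is the climb. The barrier in electronic energy above the reactant at its lowest located minimum in the gas phase, always with the saddle point and the minima on both sides as optimised at B3LYP-D3(BJ)/def2-SVP, comes to 42.6 kcal/mol at B3LYP-D3(BJ)/def2-SVP, 42.1 kcal/mol at B3LYP/6-31G(d), 38.3 kcal/mol at B3LYP-D3(BJ)/def2-TZVP, 52.7 kcal/mol at M06-2X/6-31G(d) and 45.0 kcal/mol at ωB97M-V/def2-TZVP. The blind forecast of 35.0 kcal/mol for the barrier in electronic energy above the reactant at its lowest located minimum at ωB97M-V/def2-TZVP//B3LYP-D3(BJ)/def2-SVP in the gas phase came out 10.0 kcal/mol too low.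

Next, the geometry, beginning with the one bond that has to form. The link between the aryl carbon and nitrogen finishes with C3-N7 at 1.39 Å at the product end of the path. Going back along the path, next comes C3-N7 at 2.17 Å at the transition state. The forecast of 2.05 Å for C3-N7 came out 0.12 Å too short, which counts as a hit.

The ring bond between nitrogen and oxygen starts from N7-O1 at 1.40 Å at the reactant end of the path. Then comes N7-O1 at 1.91 Å at the transition state. The forecast of 1.75 Å for N7-O1 came out 0.16 Å too short.

The bonds still to look at begin with C3-C4 at 1.46 Å at the reactant end of the path and C5-O2 at 1.38 Å. Across the climb they go over to C3-C4 at 1.53 Å at the transition state and C5-O2 at 2.20 Å.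

Lengths alone are hard to compare from one kind of bond to another, so the next question is how far each bond has come. The bond orders are of Wiberg's kind, in the IAO basis and the charges are IAO charges, at B3LYP-D3(BJ)/def2-SVP. Among the bonds that break, the bond order of N7-O1 at the transition state, 0.36, is larger than that of C5-O2, 0.17, and the bond order of N7-O1 at the transition state, 0.36, is smaller than that of C3-C4, 0.85. Of the bonds that stay, the calculation has a bond order of 1.52 for C4-O2 at the transition state and a bond order of 1.68 for O1-C5. C3-N7 has made 13% of its change in bond order, and C3-C4 has made 20% of its change in bond order. For the two ring bonds to oxygen, N7-O1 has made 64% of its change in bond order, and C5-O2 has made 83% of its change in bond order. As for the sequence, along the path C3-N7 lags behind N7-O1, and along the path C3-C4 lags behind C5-O2. Along the path the bonds change in one stage. On average the four forming and breaking bonds stand at 45% of their change in bond order at the transition state, and the optimised structure has a synchronicity of 0.58 at the transition state. The blind forecast that the transition state would be central holds: this is a central transition state.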